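What could the forecaster see, and what was hidden from it? It had the drawn structures, the bonds that change, the level and the medium. It had none of the computed energies, lengths or bond orders.

The structures say this much to anyone. The reactant `O=[C:6]1N[CH:1](O)[C:9](=O)[N:5]1O` is a five-membered ring in which C1 carries a hydroxyl group, C9 and C6 each carry a carbonyl oxygen, and N5 carries a hydroxyl group. The products are `O=[C:6]1N[CH:1]1O`, a three-membered ring, and `O=[C:9]=[N:5]O`, an open fragment. To get from one to the other, C1-C9 breaks, N5-C6 breaks, and C1-C6 forms. The unit of C9 and N5 leaves the ring, and C1 closes onto C6.

The forecaster reasoned that two ring bonds breaking in the same step would cost a great deal. It thought that the new bond in the small ring would repay only part of that cost. The forecaster judged that the departing fragment would recover some energy through its cumulated double bonds, and it thought that the hydroxyl groups on N5 and C1 would offer no help. The forecaster concluded that the saddle point should lie toward the products. It expected the distance between C1 and C6 to have closed in already, and it expected N5-C6 to be stretched toward rupture. The forecaster expected a barrier placed close to the energy of the products.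

What has to be known first is the geometry of the saddle point. The reacting atoms form a ring of four atoms there, and the vibrational analysis finds a single imaginary frequency of 516i cm-1. How close has C1 come to C6? The optimised structure has C1-C6 measuring 1.70 Å at the transition state, against C1-C6 measuring 1.49 Å at the product end of the path. On this distance, the blind forecast of 2.05 Å for C1-C6 at the transition state was 0.35 Å too long.

How much has the bond from N5 to C6 given way? In the calculation it goes from N5-C6 measuring 1.43 Å at the reactant end of the path to N5-C6 measuring 1.54 Å at the transition state. The forecast of 1.95 Å for N5-C6 was 0.41 Å too long.

The third bond is still to be asked about. The ring starts with C1-C9 measuring 1.54 Å at the reactant end of the path, and the saddle point shows C1-C9 measuring 2.60 Å at the transition state.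

Lengths alone do not tell how much of each bond remains, and a second measure is needed: by bond order is meant the Wiberg bond order in the IAO basis, by charge the IAO charge, at B3LYP-D3(BJ)/def2-SVP. By that measure C1-C9 has made 89% of its change in bond order at the transition state, and C1-C6 has made 66% of its change in bond order. For the remaining bond, N5-C6 has made 26% of its change in bond order. As to the sequence, along the path C1-C9 changes before C1-C6, and along the path C1-C6 changes before N5-C6. Does the path pause anywhere between these events? The path has a single stage. Which of the bonds moves in the imaginary mode? There C1-C6 makes up 41% of the stretching of the three forming and breaking bonds in the imaginary mode, and C1-C9 makes up 37% of the stretching of the three forming and breaking bonds in the imaginary mode.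

Where, then, does the saddle point stand between the two ends? Over all of them, on average the three forming and breaking bonds stand at 60% of their change in bond order at the transition state. Regarding its position, the blind forecast that the transition state would be late holds: the transition state is late.

Only the energies remain, and they need a convention: the level is M06-2X/def2-TZVP//B3LYP-D3(BJ)/def2-SVP in the gas phase and the energies are given in electronic energy, unless something else is named; a barrier is counted from the minimum at the reactant end of the path. What separates the two ends of the path? The computation yields a reaction energy in electronic energy between the minima at the two ends of the path at M06-2X/def2-TZVP//B3LYP-D3(BJ)/def2-SVP in the gas phase that comes to 66.5 kcal/mol. Does the height of the saddle point depend on the functional? One level returns a 113.7 kcal/mol barrier in electronic energy above the minimum at the reactant end of the path at B3LYP-D3(BJ)/def2-SVP in the gas phase. Another returns a 114.9 kcal/mol barrier in electronic energy above the minimum at the reactant end of the path at ωB97M-V/def2-TZVP//B3LYP-D3(BJ)/def2-SVP in the gas phase. The reference value is a 113.2 kcal/mol barrier in electronic energy above the minimum at the reactant end of the path at M06-2X/def2-TZVP//B3LYP-D3(BJ)/def2-SVP in the gas phase. The blind forecast of 66.0 kcal/mol for the barrier in electronic energy above the minimum at the reactant end of the path at M06-2X/def2-TZVP//B3LYP-D3(BJ)/def2-SVP in the gas phase was 47.2 kcal/mol too low.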